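At the reactant end of the path stands an acyl azide, `CC(C)Cc1ccccc1C(=O)N=[N+]=[N-]`. With labels on the reacting atoms, the step as drawn runs `CC(C)Cc1cccc[c:3]1[C:4](=O)[N:5]=[N+:6]=[N-:8]>>CC(C)Cc1cccc[c:3]1[N:5]=[C:4]=O.[N:6]#[N:8]`.

As drawn, from left to right, this step is a Curtius rearrangement.

Read the left side atom by atom. C3 is a carbon of the six-membered benzene ring, and the ring carbon beside it carries an isobutyl group. C3 is bonded to the carbonyl carbon C4, C4 is bonded to N5, and N5 belongs to the chain of three nitrogens N5, N6 and N8, with a formal positive charge on N6 and a formal negative charge on N8. On the right side N5 stands on the ring at C3, C4 sits between N5 and the oxygen in an isocyanate group, and N6 and N8 have left as a molecule of dinitrogen. The carbonyl oxygen stays on C4 on both sides, and the ring keeps its six atoms. Three drawn changes carry the left side over into the right: C3-N5 forms, C3-C4 breaks, N5-N6 breaks. Besides these, C4-N5 rises to a double bond and N6-N8 rises to a triple bond.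

To follow the path, two conventions are needed. Unless something else is named, an energy here is an electronic energy at B3LYP-D3(BJ)/def2-SVP in the gas phase, and a barrier is counted from the minimum at the reactant end of the path. The bond orders are of Wiberg's kind, in the IAO basis and the charges are IAO charges.

Where does the transition state lie? The transition state lies at 22% of the stretch of the path in which the bonds change. In the calculation, the bonds to read there are those at N5 and at C3: at 22% of the stretch of the path in which the bonds change the electronic energy at B3LYP-D3(BJ)/def2-SVP in the gas phase is 37.4 kcal/mol above the minimum at the reactant end of the path, with C3-N5 at 2.13 Å (bond order 0.18), C3-C4 at 1.55 Å (0.81), N5-N6 at 1.76 Å (0.52). Judged by how far the bond changes have come, the transition state is early.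

How do N5-N6 and the two bonds at C3 stand against each other at this point? At the transition state, C3-N5 is less advanced than N5-N6, and at the transition state, N5-N6 is further along than C3-C4.

How high is the barrier at this saddle point? The computed climb comes out as a 37.4 kcal/mol barrier in electronic energy above the minimum at the reactant end of the path at B3LYP-D3(BJ)/def2-SVP in the gas phase. Beside it stands a 28.5 kcal/mol barrier in electronic energy above the minimum at the reactant end of the path at ωB97M-V/def2-TZVP//B3LYP-D3(BJ)/def2-SVP in the gas phase.

Do the bonds change together or one after the other? Along the path N5-N6 changes before C3-N5, and along the path C3-C4 lags behind N5-N6. Along the path the bonds change in one stage. Bond by bond, N5-N6 reaches half of its change at 16% of the stretch of the path in which the bonds change, C3-N5 reaches half of its change at 43% of that stretch and C3-C4 reaches half of its change at 44% of that stretch.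

Then the bonds at C3 and N5 are the ones to look at again: at 99% of the stretch of the path in which the bonds change the electronic energy at B3LYP-D3(BJ)/def2-SVP in the gas phase is 32.7 kcal/mol below the minimum at the reactant end of the path, with C3-N5 at 1.44 Å (bond order 0.95), C3-C4 at 2.16 Å (0.05), N5-N6 at 2.74 Å (0.01). At 99% of that stretch the path is not yet at its end: the energy there lies 16.6 kcal/mol above the minimum at the product end of the path. Across the whole step the calculation finds a -49.3 kcal/mol reaction energy in electronic energy between the minima at the two ends of the path at B3LYP-D3(BJ)/def2-SVP in the gas phase. With the geometries unchanged, a better level, ωB97M-V/def2-TZVP, gives this step a reaction energy of -57.6 kcal/mol.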